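`C/N=C1/C[CH2:7][O:9]1`

Let us start with the bonds H7a-H7b, C7-H7a and C7-H7b, and read them off this reaction: `C/N=C1/C[CH2:7][O:9]1>>C/N=C1/C[C-:7]=[O+:9]1.[H][H]`. A class means here the same pattern of bonds that form, break or change their order, between the same elements; its members are steps of two public data sets, computed anew.

What is the reactant? It is one neutral molecule with a four-membered ring of three carbons and one oxygen. Walk round that ring. O9 is bonded to C7 and to an unlabelled ring carbon, and that carbon carries a double bond to a nitrogen outside the ring. The nitrogen bears a methyl group. The fourth ring atom is an unlabelled methylene carbon, and it is bonded to C7. So what sits at C7? You find H7a and H7b, the ring methylene carbon and O9. O9 carries no hydrogen and, as drawn, no charge.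

Which bonds change? C7-H7a breaks and C7-H7b breaks, while H7a-H7b forms, so the two hydrogens leave the same carbon as one molecule. C7-O9 rises to a double bond. The carbon-nitrogen double bond, the methyl group and the ring methylene carbon are drawn the same on both sides.

And the products? The organic product keeps its four-membered ring and now has a formal negative charge on C7, which bears no hydrogen, and a formal positive charge on O9. The other product is molecular hydrogen.

What do the reacting atoms look like at the saddle point? C7, H7a and H7b form a ring of three atoms there, and C7-O9 lies outside it.

Both barriers are electronic energies in the gas phase, counted from the minimum at the reactant end of the path, on geometries from B3LYP-D3(BJ)/def2-SVP. At B3LYP/def2-SVP this step's barrier is 94.8 kcal/mol, at B3LYP-D3(BJ)/def2-SVP 94.3 kcal/mol: a move by -0.5 kcal/mol. In its class, 75 steps computed alike, the same change comes to -0.7 kcal/mol in the median and to between -0.9 kcal/mol and -0.5 kcal/mol in eight of ten: this step lies at the upper edge of that span. For a next step of this class computed alike: add the class's median to the barrier at B3LYP/def2-SVP and allow for 0.2 kcal/mol: in eight of ten or more of these steps the sum lay that near the barrier at B3LYP-D3(BJ)/def2-SVP. This step's own sum, 94.1 kcal/mol, misses its barrier at B3LYP-D3(BJ)/def2-SVP by 0.2 kcal/mol: within the allowance; taken as it is, the barrier at B3LYP/def2-SVP misses that at B3LYP-D3(BJ)/def2-SVP by 0.5 kcal/mol; this step is one of the 75 steps counted.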